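The groups next to the reacting atoms can be read straight off the reaction as drawn: `C[CH2:6][OH:1].COC(OC)[C:7](C(F)(F)F)=[O:8]>>C[CH:6]=[O:1].COC(OC)[C@H:7](C(F)(F)F)[OH:8]`. On the left, C6 carries a methyl group, H6 and O1, and O1 carries H1. C7 carries a trifluoromethyl group and a carbon that bears two methoxy groups, and it is double-bonded to O8. The step drawn here, read from left to right, is an uncatalysed transfer of two hydrogens from an alcohol to a carbonyl group.

H6 leaves C6 for C7, and H1 leaves O1 for O8. H6-C7 and H1-O8 form, while H6-C6 and O1-H1 break. C6-O1 rises to a double bond and C7-O8 drops to a single bond.

What should a chemist make of this from the structures alone? The forecaster reasoned that the trifluoromethyl group and the carbon with the two methoxy groups would pull electron density from C7. It expected C7 to accept a hydride readily. The forecaster judged that a real barrier would remain with no metal or acid to polarise the carbonyl group. The forecaster argued that H1 could move to O8 only once O8 had gained negative charge. That would need the hydride on its way, so H6-C6 should lengthen first and O1-H1 should change afterwards. The forecaster pictured one transition state on a path in two stages. It expected that transition state to be central.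

Energies are given in electronic energy at B3LYP-D3(BJ)/def2-SVP in the gas phase and a barrier is counted from the complex of the two partners, unless something else is named. By bond order is meant the Wiberg bond order in the IAO basis.

Take the two moving hydrogens, H6 and H1, and the four bonds they sit in: at 5% of the stretch of the path in which the bonds change, the electronic energy at B3LYP-D3(BJ)/def2-SVP in the gas phase is 8.0 kcal/mol above the complex of the two partners, with H6-C7 at 1.85 Å (bond order 0.07), H1-O8 at 1.74 Å (0.08), H6-C6 at 1.12 Å (0.86), O1-H1 at 0.97 Å (0.79).

Where does the transition state lie? The transition state comes at 56% of the stretch of the path in which the bonds change. Now the same two hydrogens, H6 and H1, at the saddle point: at 56% of the stretch of the path in which the bonds change, the electronic energy at B3LYP-D3(BJ)/def2-SVP in the gas phase is 19.4 kcal/mol above the complex of the two partners, with H6-C7 at 1.31 Å (bond order 0.48), H1-O8 at 1.30 Å (0.34), H6-C6 at 1.36 Å (0.43), O1-H1 at 1.11 Å (0.53). The blind forecast that the transition state would be central holds: the four forming and breaking bonds have made 47% of their change in bond order at the transition state, on average: by that measure (under 40% early, over 60% late) it is central; where it lies on the way, in per cent of the stretch, is another measure.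

How high is that saddle? A single-point calculation on the same geometry gives a barrier of 26.7 kcal/mol above the complex of the two partners, in electronic energy at ωB97M-V/def2-TZVP//B3LYP-D3(BJ)/def2-SVP in the gas phase. The path's own level gives a barrier of 19.4 kcal/mol above the complex of the two partners, in electronic energy at B3LYP-D3(BJ)/def2-SVP in the gas phase. The blind forecast of 36.0 kcal/mol for the barrier in electronic energy above the complex of the two partners at B3LYP-D3(BJ)/def2-SVP in the gas phase was 16.6 kcal/mol too high.

Do H6-C6 and O1-H1 change one after the other? The blind forecast that H6-C6 would change before O1-H1 along the path does not hold: along the path H6-C6 and O1-H1 change together. H6-C6 reaches half of its change at 54% of the stretch of the path in which the bonds change, and O1-H1 reaches half of its change at 59% of that stretch. For the two bonds at H6, at the transition state, H6-C6 and H6-C7 are about equally far along. For the two bonds at H1, at the transition state, H1-O8 and O1-H1 are about equally far along.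

How does the path run as a whole? The blind forecast that the path would run in two stages does not hold: the path runs in one stage.

The path goes on beyond the point at 56% of the stretch of the path in which the bonds change: the energy there is still 32.7 kcal/mol above the minimum at the product end of the path. The whole step has a reaction energy that comes to -13.3 kcal/mol between the minima at the two ends of the path, in electronic energy at B3LYP-D3(BJ)/def2-SVP in the gas phase.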